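What happens to the bonds in this step, `C[N+:8](C)(C)[N-:6][C:1](=[O:3])[c:7]1cc(F)cc(F)c1>>C[N:8](C)C.Fc1cc(F)c[c:7]([N:6]=[C:1]=[O:3])c1`, and how high is its barrier?

Three bonds have to be made or broken: C7-N6 forms, C7-C1 breaks and N6-N8 breaks. As drawn, from left to right, this step is a Curtius-type rearrangement of an N-acyl aminimide, the carbon group passing from the acyl carbon to nitrogen as the tertiary amine leaves.

Start with the left side, `C[N+:8](C)(C)[N-:6][C:1](=[O:3])[c:7]1cc(F)cc(F)c1`. N8 carries three methyl groups and a formal positive charge. Its neighbour N6 carries a formal negative charge, and the reactant as a whole is neutral. N6 has two bonded neighbours, N8 and C1. C1 is the carbonyl carbon, double-bonded to O3, and its third bond goes to C7. C7 belongs to a six-membered benzene ring, with a fluorine on each of the two ring positions meta to C7; the two ring carbons next to C7 bear hydrogen.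

On the right side stand two molecules. One is trimethylamine, `C[N:8](C)C`, in which N8 is neutral. The other is the aryl isocyanate `Fc1cc(F)c[c:7]([N:6]=[C:1]=[O:3])c1`. There N6 has C7 and C1 as its neighbours and no formal charge. C1-N6 rises to a double bond, and C1 has two neighbours, N6 and O3, each joined to it by a double bond. The two nitrogens stand side by side in the reactant and end in different molecules.

Every barrier is taken from the reactant at its lowest located minimum; barriers are told in electronic energy, at B3LYP-D3(BJ)/def2-SVP; the structures are the gas-phase ones throughout, and a solvent model is laid on them in single-point calculations. This step has a barrier of 37.0 kcal/mol in the gas phase and one of 41.6 kcal/mol in a conductor-like polarizable continuum model of acetonitrile; the shift with the change of medium is +4.6 kcal/mol. Among the steps counted for the class, 33 in all, the median shift of the barrier is +5.1 kcal/mol; eight of ten lie between +4.3 kcal/mol and +6.0 kcal/mol; this step, itself counted, lies within that span. Where a further step of this class comes in, to get the barrier in the conductor-like model of acetonitrile, add 5.1 kcal/mol to the one in the gas phase, plus or minus 0.9 kcal/mol, the span's greatest distance from the median; the margin is on the shift alone, not on how true the continuum model is. With this step's own numbers the rule reads 37.0 kcal/mol plus 5.1 kcal/mol, or 42.1 kcal/mol; the calculation in the conductor-like model of acetonitrile gives 41.6 kcal/mol; the gap, 0.5 kcal/mol, lies inside the margin; the barrier in the gas phase, left as it is, lies 4.6 kcal/mol from the value computed in the conductor-like model of acetonitrile.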